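`CC(C)(c1cccc(F)c1)[C:7]#[CH:3].Cl[B:9](Cl)[Cl:2]`

Two bonds have to be made, C3-B9 and C7-Cl2, and one has to be broken, B9-Cl2, in the reaction `CC(C)(c1cccc(F)c1)[C:7]#[CH:3].Cl[B:9](Cl)[Cl:2]>>CC(C)(c1cccc(F)c1)/[C:7](=[CH:3]/[B:9](Cl)Cl)[Cl:2]`. As drawn, from left to right, this step is a haloboration of an alkyne, boron and the halogen adding to one side over four centres.

The left side holds two molecules. One, `[CH:3]#[C:7]C(C)(C)c1cccc(F)c1`, is a terminal alkyne: C3 carries a single hydrogen and is joined by a triple bond to C7, and C7 is attached to a carbon bearing two methyl groups and a phenyl ring. That ring has a fluorine meta to the point of attachment. The other molecule, `Cl[B:9](Cl)[Cl:2]`, is boron trichloride, in which B9 carries three chlorine atoms, Cl2 among them. The right side holds one molecule, `CC(C)(/[C:7]([Cl:2])=[CH:3]/[B:9](Cl)Cl)c1cccc(F)c1`. Its new bond C3-B9 places the boron on the terminal carbon of the former alkyne, where the hydrogen also sits. Its new bond C7-Cl2 places the chlorine on the internal carbon, next to the carbon with the two methyl groups and the ring. B9-Cl2 is lost: Cl2 passes from B9 to C7, and B9 is left with two chlorine atoms. The link between C3 and C7, drawn triple on the left, is drawn double on the right. Across that double bond, the drawing sets B9 and Cl2 cis to each other and B9 trans to the carbon with the two methyl groups.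

The two levels differ in how the energy is computed, not in the structures: the geometries are those of B3LYP-D3(BJ)/def2-SVP; reaction energies are differences between the separate, relaxed molecules of the two sides; the comparison is of electronic energies in the gas phase. From B3LYP/def2-SVP to B3LYP-D3(BJ)/def2-SVP this step's reaction energy goes from -15.4 kcal/mol to -23.9 kcal/mol, a shift of -8.5 kcal/mol. Within the class, over 87 counted steps, the same change of level shifts the reaction energy by -7.5 kcal/mol in the median, by -11.0 kcal/mol to -5.2 kcal/mol in eight of ten; this step is among those counted and lies inside that span. With a further step of this class in hand, the class's rule gives that step's reaction energy at B3LYP-D3(BJ)/def2-SVP as the one at B3LYP/def2-SVP less 7.5 kcal/mol, with a margin of 3.5 kcal/mol, as far as that span reaches from the median; what the margin covers is the shift's spread among the counted steps, not the error of either level. Applied to this step, the rule turns -15.4 kcal/mol into -22.9 kcal/mol (less 7.5 kcal/mol); the value computed at B3LYP-D3(BJ)/def2-SVP is -23.9 kcal/mol, 1.0 kcal/mol away, inside the margin; without the median shift the two values lie 8.5 kcal/mol apart.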